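`C[C:4](=[O:3])[C:1](C1CCC1)=[C:9](C)[CH3:2]`

H2-O3 has to form and H2-C2 has to break in `C[C:4](=[O:3])[C:1](C1CCC1)=[C:9](C)[CH3:2]>>C/[C:4]([OH:3])=[C:1](\C1CCC1)[C:9](C)=[CH2:2]`. The step drawn here, read from left to right, is a [1,5] sigmatropic shift of hydrogen from a methyl group, cis to the carbonyl group, to the oxygen of an enone or enal, giving a dienol. The reactant is an enone with an acetyl group on C1: C4 carries a methyl group and the carbonyl oxygen O3, and is bonded to C1. C1 bears a cyclobutyl ring and is double-bonded to C9. C9 bears two methyl groups, and one of these is C2, the carbon that holds H2. H2 passes from C2 to O3, the two ends of the chain C2, C9, C1, C4, O3. C2-C9 rises to a double bond and C1-C4 rises to a double bond, while C9-C1 drops to a single bond and C4-O3 drops to a single bond. In the product, a dienol, O3 is a hydroxyl oxygen bearing the former H2, C2 is a methylene end, and the new double bond between C1 and C4 has the hydroxyl group drawn cis to C9. Counted from the reactant at its lowest located minimum: electronic energies, gas phase, geometries from B3LYP-D3(BJ)/def2-SVP throughout. This step's barrier reads 24.6 kcal/mol at B3LYP-D3(BJ)/def2-SVP and 26.7 kcal/mol at B3LYP-D3(BJ)/def2-TZVP, a move by +2.1 kcal/mol. The moves of 225 steps computed alike in its class have the median +1.1 kcal/mol; eight of ten are found in the span from +0.7 kcal/mol to +1.7 kcal/mol: this step lies over the upper end of that span. For a next step computed alike expect the barrier at B3LYP-D3(BJ)/def2-TZVP within 0.6 kcal/mol of its barrier at B3LYP-D3(BJ)/def2-SVP plus the class's median: no fewer than eight of ten counted steps lay within the allowance. The bare distance between this step's two barriers is 2.1 kcal/mol; the median puts the sum at 25.7 kcal/mol, a distance of 1.0 kcal/mol: outside the allowance. This step is one of the 225 steps counted.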